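We start at the reactant end of the path, with the two molecules on the board as drawn: `C/[N+:3]([CH2-:7])=[CH:8]/[C:5](C)=O.COC[N:1]=[CH2:9]>>COC[N:1]1[CH2:7][N:3](C)[C@H:8]([C:5](C)=O)[CH2:9]1`. The step drawn here, read from left to right, is a 1,3-dipolar cycloaddition of an azomethine ylide to an imine. Let us walk along the left-hand molecule. C7 is a methylene carbon and carries the formal negative charge. N3 carries the formal positive charge and a methyl group, and it is joined to C7 on one side and by a double bond to C8 on the other. C8 holds one hydrogen and the acetyl group, attached through C5. The second molecule reads quickly: N1 is doubly bonded to C9, C9 is a methylene end, and N1 bears the methoxymethyl group.

Now we pair up the atoms. Two bonds form, C8-C9 and C7-N1, and C9-N1 and N3-C8 each drop to a single bond. C7 and C8 are the two ends of the three-atom chain, and N1 and C9 are the two ends of the double bond, so the new bonds join the two molecules at both ends. The product has a five-membered ring with two nitrogens and three carbons in it, and the acetyl group stays on as a substituent. The transition state on the path we follow is endo, with the acetyl carbonyl group s-cis to the N3-C8 double bond.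

We fix what our numbers mean. Unless something else is named, an energy here is an electronic energy at B3LYP-D3(BJ)/def2-SVP in the gas phase and a barrier is counted from the complex of the two partners. Bond orders are Wiberg bond orders in the IAO basis.

Where does the transition state lie? The transition state comes at 37% of the stretch of the path in which the bonds change. How high does it stand? The calculation gives a 7.2 kcal/mol barrier in electronic energy above the complex of the two partners at B3LYP-D3(BJ)/def2-SVP in the gas phase. Beside it stands an 8.5 kcal/mol barrier in electronic energy above the complex of the two partners at ωB97M-V/def2-TZVP//B3LYP-D3(BJ)/def2-SVP in the gas phase. How far have the forming bonds come at that point? At the transition state the two forming bonds stand, on average, at 33% of their change in bond order; under 40% counts as early and over 60% as late, so it is early; the per cent of the stretch measures something else, the place on the way. Which of C7-N1 and C8-C9 has come further there? C7-N1 is further along than C8-C9 at the transition state. And do these two bonds change together or one after the other? Along the path C7-N1 changes before C8-C9. In the calculation, C7-N1 reaches half of its change at 41% of the stretch of the path in which the bonds change, and C8-C9 reaches half of its change at 64% of that stretch. The path runs in one stage.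

Then we keep our eyes on C7 and N1, and on C8 and C9. At 52% of the stretch of the path in which the bonds change, the electronic energy at B3LYP-D3(BJ)/def2-SVP in the gas phase is 2.0 kcal/mol above the complex of the two partners, with C8-C9 at 2.40 Å (bond order 0.39), C7-N1 at 1.71 Å (0.73). Now C9 is the atom to watch, with C8 beside it. At 99% of that stretch the energy is -22.7 kcal/mol, with C8-C9 at 1.62 Å (bond order 0.90), C7-N1 at 1.47 Å (0.97). At 99% of that stretch the path is not yet at its end: the energy there lies 9.0 kcal/mol above the minimum at the product end of the path. The step has a -31.7 kcal/mol reaction energy in electronic energy between the minima at the two ends of the path at B3LYP-D3(BJ)/def2-SVP in the gas phase.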